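Notes to self on one step. The forecaster could see the structures, the bonds that change, the level, the medium and what was asked. It saw no number of the calculation: no barrier, no length, no bond order.

The step as drawn: `CC[C@]1(C(=O)OC)C[C@H:9]2[CH:4]=[CH:1][C@@H:6]1[C:2](=O)[O:8]2>>O=[C:2]=[O:8].CC[C@]1(C(=O)OC)C[CH:9]=[CH:4][CH:1]=[CH:6]1`

The step drawn here, read from left to right, is a retro-Diels-Alder loss of carbon dioxide from the bicyclic adduct of a 2-pyrone and an alkene.

Reading the drawing first. The reactant holds a six-membered carbon ring with a lactone bridge across it. The bridge runs from C6 through the carbonyl carbon C2 and the ring oxygen O8 to C9. C4 and C1 carry the one ring double bond, and the quaternary ring carbon next to C6 bears the ethyl and ester groups. C6-C2 and C9-O8 break, so the bridge leaves as carbon dioxide. In the ring, C4-C9 and C6-C1 rise to double bonds and C1-C4 drops to a single bond. O8-C2 rises to a double bond in the departing molecule.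

The forecaster reasoned that carbon dioxide would be a very stable fragment to lose, and that this would favour the step. It reasoned that the diene left behind would bring no extra drive to pull the barrier down. The forecaster inferred a figure for the barrier from those two points. The forecaster reasoned that the two bonds would break out of step, with oxygen readily carrying developing charge on the polar C9-O8. It expected the less polar C6-C2 to be the longer of the two at the saddle point, with C2 already moving toward linearity. The forecaster pictured a reaction only mildly exothermic in enthalpy. It concluded that the transition state would be central.

Now the calculation, starting with the geometry. For the carbon-carbon bond, the optimised structures have C6-C2 at 1.53 Å at the reactant end of the path and C6-C2 at 1.78 Å at the transition state. The forecast of 2.25 Å for C6-C2 was 0.47 Å too long. The carbon-oxygen bond comes with C9-O8 at 1.46 Å at the reactant end of the path and C9-O8 at 2.23 Å at the transition state. The forecast of 2.05 Å for C9-O8 was 0.18 Å too short.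

Next, the electrons. Charges are IAO charges and bond orders are Wiberg bond orders in the IAO basis, at B3LYP-D3(BJ)/def2-SVP. The two breaking bonds show a C6-C2 bond order of 0.60 at the transition state and a C9-O8 bond order of 0.25. Along the ring come a C6-C1 bond order of 1.25, a C4-C9 bond order of 1.43 and a C1-C4 bond order of 1.46. On the departing fragment stands an O8-C2 bond order of 1.52. C6-C2 stands at 36% of its change in bond order, and C9-O8 stands at 72% of its change in bond order. The two breaking bonds have made 54% of their change in bond order on average. The step has a synchronicity of 0.67 at the transition state. The blind forecast that the transition state would be central holds: the transition state is central. As for the sequence, along the path C9-O8 changes before C6-C2, and along the path the bonds change in one stage.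

Now the energy. Energies are given in enthalpy at ωB97M-V/def2-TZVP//B3LYP-D3(BJ)/def2-SVP in the gas phase, unless something else is named, and a barrier is counted from the reactant at its lowest located minimum. Across the whole step the calculation has a reaction energy of -2.5 kcal/mol in enthalpy between the separate, relaxed molecules of the two sides at ωB97M-V/def2-TZVP//B3LYP-D3(BJ)/def2-SVP in the gas phase. The climb comes next, on the structures already discussed. Start with a 29.0 kcal/mol barrier in enthalpy above the reactant at its lowest located minimum at B3LYP-D3(BJ)/def2-SVP in the gas phase. Next comes a 34.2 kcal/mol barrier in enthalpy above the reactant at its lowest located minimum at PBE0-D3(BJ)/def2-SVP//B3LYP-D3(BJ)/def2-SVP in the gas phase. Then there is a 36.3 kcal/mol barrier in enthalpy above the reactant at its lowest located minimum at M06-2X/def2-TZVP//B3LYP-D3(BJ)/def2-SVP in the gas phase. Last comes a 35.8 kcal/mol barrier in enthalpy above the reactant at its lowest located minimum at ωB97M-V/def2-TZVP//B3LYP-D3(BJ)/def2-SVP in the gas phase. The blind forecast of 32.0 kcal/mol for the barrier in enthalpy above the reactant at its lowest located minimum at ωB97M-V/def2-TZVP//B3LYP-D3(BJ)/def2-SVP in the gas phase was 3.8 kcal/mol too low.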